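`Oc1ccccc1C[NH:5][CH:6]1[CH2:2][CH2:1][N:3]([CH2:7][CH2:4]1)S(=O)(Cc1cc(ccc1)Oc1ccccc1)=O`

Same on both sides: every bond, the sulfonyl link from N3 to the benzyl group carrying its phenoxy ring, and the hydroxybenzyl arm on N5, which hangs from C6. `Oc1ccccc1C[NH:5][CH:6]1[CH2:2][CH2:1][N:3]([CH2:7][CH2:4]1)S(=O)(Cc1cc(ccc1)Oc1ccccc1)=O` The moving part is the ring C1-C2-C6-C4-C7-N3, with N3 sitting across from C6. The motion is a piperidine ring leaving its chair. Worth noting where the numbers come from. The coordinates and energies were computed with OrbMol v2, a neural network potential.

The forecaster started from the ring atoms, which had to pass through a partly eclipsed, half-chair-like geometry, and took that torsional cost as what set the barrier. A plain saturated ring served as the baseline, with a twist-boat product sitting above the chair. The sulfonyl group on N3 was thought to soften the torsions at that end and make eclipsing there cheaper. The start also looked like the less favoured chair, with N5 axial on C6 and in mild contact with axial hydrogens on C1 and C7, contact that a twist form relieved by moving N5 to a pseudo-equatorial-like site. A boat-like form seemed able to bring the N5 hydrogen or the hydroxybenzyl arm toward a sulfonyl oxygen, for some extra attraction in the gas phase. The hydrogen bond from the phenol hydroxyl to N5 was taken to survive throughout and largely cancel, and the phenoxybenzyl group stayed remote. The forecaster therefore committed to a barrier a little below the plain ring value and a modest uphill change.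

Now the calculation. The ring starts as a chair and finishes as a boat-like form. In the chair, N5 on C6 is axial. A chair with an axial group need not be the lower of the ring's two chairs. Next, the energies. Counting starts at the starting form, in gas-phase electronic energy. The computation finds a barrier of 8.6 kcal/mol. A single starting conformer underlies the barrier. The end lies 4.6 kcal/mol above the start. The profile also gives 4.0 kcal/mol for the reverse step. The opposite chair lies beyond this step and was not computed. The total of the bond angles around N3 is about 355° in the chair, 360° in the transition structure and about 360° in the boat-like form. The ring's puckering amplitude moves from 0.57 Å through 0.57 Å at the transition state to 0.71 Å. Before the verdicts, one note on the method. The potential was trained to match ωB97M-V/def2-TZVPD. Now the forecast against the numbers. On the barrier the forecaster said 9.5 kcal/mol, which is 0.9 kcal/mol too high. The guess of 3.8 kcal/mol for end minus start lay 0.8 kcal/mol too low.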